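Student: Which bonds change in `C[Si](C)(C)C[SiH2:2][C:6](C)=[O:4]>>C[Si](C)(C)C[SiH2:2][O:4][C:6]C`, and what barrier does the calculation give for this step?

Tutor: Si2-O4 has to be made, Si2-C6 has to be broken, and C6-O4 drops to a single bond. The step drawn here, read from left to right, is a 1,2-shift of silicon from carbon to oxygen in an acylsilane.

Let us take the reactant slowly, atom by atom. Its carbonyl group is made of C6 and O4, joined by a double bond. O4 is a terminal oxygen, bonded to C6 alone. C6 has two further neighbours: a methyl group and Si2, so the carbonyl carbon is bonded directly to silicon. Si2 has four neighbours in all: C6, two hydrogens and a methylene carbon. That methylene carbon is bonded in turn to a second silicon atom, which carries three methyl groups. The methylene group, the second silicon atom and its methyl groups take part in none of the bond changes as drawn. The two hydrogens remain on Si2, and the methyl group remains on C6. Neither structure contains a ring, and neither carries a formal charge on any atom. Both have the same atoms, so the two molecules are isomers.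

In the product, the new bond is Si2-O4, and O4 now links silicon to carbon through two single bonds. Si2 bears O4 where it bore C6. C6 now bears just two groups, O4 and its methyl group, with no hydrogen on it, and is drawn as a divalent carbon.

Barriers from the reactant at its lowest located minimum, in electronic energy, in the gas phase, on geometries optimised at B3LYP-D3(BJ)/def2-SVP. From B3LYP/def2-SVP to B3LYP-D3(BJ)/def2-SVP this step's barrier goes from 36.5 kcal/mol to 36.5 kcal/mol: by 0.0 kcal/mol. For that change the class's median is +1.4 kcal/mol over 41 steps computed alike; eight of ten lie between +0.5 kcal/mol and +2.1 kcal/mol; this step lies under the lower end of that span. A next step of this class computed alike: its barrier at B3LYP/def2-SVP plus the class's median, give or take 0.9 kcal/mol, is what to expect at B3LYP-D3(BJ)/def2-SVP: it held in eight of ten or more of these steps. This step's own sum, 37.9 kcal/mol, misses its barrier at B3LYP-D3(BJ)/def2-SVP by 1.4 kcal/mol: more than the allowance; with nothing added the two barriers lie 0.0 kcal/mol apart; this step is itself among the 41 steps counted. On the same geometries the more reliable ωB97M-V/def2-TZVP gives this step a barrier of 28.8 kcal/mol.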